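A: Look at the groups on the reacting atoms in `COC(OC)/[CH:4]=[CH:2]/[C:5](C)=[N+:8]=[N-:1]>>COC(OC)[C@@H:4]1[CH:2]=[C:5](C)[N:8]=[N:1]1`. C5 carries a methyl group and, through a double bond, N8, and N8 is bonded to the terminal N1. C2 carries only a hydrogen. C4, at the far end of the carbon-carbon double bond, carries a hydrogen and a carbon with two methoxy groups. In the drawing N8 bears the positive charge and N1 the negative one.

B: And on the other side of the arrow?

A: The product `COC(OC)[C@@H:4]1[CH:2]=[C:5](C)[N:8]=[N:1]1` holds a five-membered ring and no formal charges. C4 now carries its hydrogen, the carbon with two methoxy groups, C2 and N1.

B: Which bonds have to change?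

A: C4-N1 forms and closes the ring. C4-C2 drops to a single bond, C2-C5 rises to a double bond, and C5-N8 drops to a single bond.

A: The step drawn here, read from left to right, is a 1,5-electrocyclisation of a vinyldiazo compound to a 3H-pyrazole.

B: There is one saddle point on this path, then. How high is it, from which starting point is the count made, and how far does the number move with the level of theory and the medium?

A: Energies are given in electronic energy at ωB97M-V/def2-TZVP//B3LYP-D3(BJ)/def2-SVP in the gas phase and a barrier is counted from the reactant at its lowest located minimum, unless something else is named. The calculation puts this step at a barrier that comes to 23.9 kcal/mol in electronic energy above the reactant at its lowest located minimum at ωB97M-V/def2-TZVP//B3LYP-D3(BJ)/def2-SVP in the gas phase.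

B: One molecule reacts here, so there are no separated partners to count from. What does the minimum at the reactant end of the path give?

A: From there the path has a barrier that comes to 23.9 kcal/mol in electronic energy above the minimum at the reactant end of the path at ωB97M-V/def2-TZVP//B3LYP-D3(BJ)/def2-SVP in the gas phase.

B: Now the level of theory. What do the other levels give on the same geometries?

A: One set of structures, the saddle point and the minima on both sides as optimised at B3LYP-D3(BJ)/def2-SVP, gives a barrier in electronic energy above the reactant at its lowest located minimum in the gas phase of 23.5 kcal/mol at B3LYP-D3(BJ)/def2-SVP, 26.2 kcal/mol at M06-2X/6-311+G(d,p), 27.3 kcal/mol at M06-2X/def2-TZVP, 23.2 kcal/mol at PBE0-D3(BJ)/def2-TZVP and 23.9 kcal/mol at ωB97M-V/def2-TZVP.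

B: Set each one against the geometry's own level.

A: Going from B3LYP-D3(BJ)/def2-SVP to M06-2X/6-311+G(d,p)//B3LYP-D3(BJ)/def2-SVP, in electronic energy in the gas phase, raises the barrier, counted from the reactant at its lowest located minimum, by 2.7 kcal/mol.

B: And the other basis set of that functional?

A: Going from B3LYP-D3(BJ)/def2-SVP to M06-2X/def2-TZVP//B3LYP-D3(BJ)/def2-SVP, in electronic energy in the gas phase, raises the barrier, counted from the reactant at its lowest located minimum, by 3.8 kcal/mol.

B: The remaining functional on that list?

A: Going from B3LYP-D3(BJ)/def2-SVP to PBE0-D3(BJ)/def2-TZVP//B3LYP-D3(BJ)/def2-SVP, in electronic energy in the gas phase, moves the barrier, counted from the reactant at its lowest located minimum, by 0.3 kcal/mol: the two values count as about the same.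

B: What happens when a continuum surrounds the molecule?

A: The barrier, counted from the reactant at its lowest located minimum, moves by 0.1 kcal/mol on the way from the gas phase into a conductor-like polarizable continuum model of acetonitrile, at B3LYP-D3(BJ)/def2-SVP, in electronic energy: the two values count as about the same. With the second model of that solvent, the barrier, counted from the reactant at its lowest located minimum, moves by 0.6 kcal/mol on the way from the gas phase into the SMD (solvation model based on density) continuum model of acetonitrile, at B3LYP-D3(BJ)/def2-SVP, in electronic energy: the two values count as about the same.

B: And the other solvent?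

A: The barrier, counted from the reactant at its lowest located minimum, moves by 0.0 kcal/mol on the way from the gas phase into a conductor-like polarizable continuum model of toluene, at B3LYP-D3(BJ)/def2-SVP, in electronic energy: the two values count as about the same. With its second model, the barrier, counted from the reactant at its lowest located minimum, moves by 0.3 kcal/mol on the way from the gas phase into the SMD (solvation model based on density) continuum model of toluene, at B3LYP-D3(BJ)/def2-SVP, in electronic energy: the two values count as about the same.

B: Where does the step lead, once the ring has closed?

A: The step has a reaction energy that comes to -7.2 kcal/mol in electronic energy between the minima at the two ends of the path at B3LYP-D3(BJ)/def2-SVP in the gas phase. It shows a reaction energy that comes to -14.6 kcal/mol in electronic energy between the minima at the two ends of the path at ωB97M-V/def2-TZVP//B3LYP-D3(BJ)/def2-SVP in the gas phase.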